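As someone who makes these compounds, I start with the drawing: `Nc1c(-c2ccc(Br)cc2)c[n:5]c2ccnn12.C[CH2:2][Br:7]>>C[CH2:2][n+:5]1cc(-c2ccc(Br)cc2)c(N)n2nccc21.[Br-:7]`. N5 is a ring nitrogen with no hydrogen and no substituent of its own. One neighbour is the ring-fusion carbon; the other is a ring carbon bearing one hydrogen. That carbon is bonded to the carbon carrying the bromophenyl group. The amino group stands on the next carbon round, which is also bonded to the ring-fusion nitrogen. On the other partner, C2 is a methylene carbon carrying a methyl group and Br7. The bromine on the aryl ring has no label and stays in place in the product.

The step is an SN2 attack on an alkyl halide by the ring nitrogen of a pyridine-type heteroarene. N5-C2 forms and C2-Br7 breaks. In the product, N5 carries a positive charge and Br7 is bromide.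

That leaves plain questions for anyone planning this alkylation. How long are the two bonds at the saddle point? How straight is the line through the three atoms? Which partner gives up charge? How high does the barrier lie?

The bromoethane begins with C2-Br7 of length 1.96 Å at the start of the path. The saddle point shows N5-C2 measuring 1.91 Å and C2-Br7 at 2.57 Å at the saddle. The three atoms line up with N5-C2-Br7 at 164° at the transition state. For comparison, the finished bond comes to N5-C2 at 1.47 Å at the product end.

Lengths alone give only part of the story, and a chemist also wants to know what each bond amounts to. A word on terms: GFN2-xTB supplied both the charges and the Wiberg bond orders. The saddle point has an N5-C2 bond order of 0.39 at the saddle and a C2-Br7 bond order of 0.48.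

Now the charge, and the direction in which it moves between the two partners. The substrate has given up charge at the saddle point, and the bromoethane has taken up charge at the transition state.

Last comes the question that matters most when planning the reaction: the height of the barrier. The source of geometries and energies is OrbMol v2, which is a neural network potential. One note on the energy: numbers mean gas-phase free energy (298 K, 1 atm, low modes treated after Grimme), counted from the separate molecules, unless said otherwise. The step as drawn carries a 41.4 kcal/mol barrier. The path began from one starting conformer. The potential was trained to match ωB97M-V with def2-TZVPD.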